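Let us begin with the ring of atoms in which the bonds change, and for that we put the whole step on the board: `FC(F)(F)[C:4]#[C:2][CH2:8][B:7]1OCCO1.CC[CH:1]=[O:6]>>CC[C@@H:1]([C:4](C(F)(F)F)=[C:2]=[CH2:8])[O:6][B:7]1OCCO1`. Going round it at the saddle point, we pass C4, C1, O6, B7, C8 and C2, a ring of six atoms. Reading from left to right, C4-C1 is a new bond and B7-O6 is a new bond, while C8-B7 breaks. Around them, as drawn, C2-C8 rises to a double bond, O6-C1 drops to a single bond, and C4-C2, triple on the left, stands double on the right. The trifluoromethyl group stays on C4, and B7 keeps its five-membered ring with two oxygens.

The step drawn here, read from left to right, is a propargylboration of an aldehyde, in which the far end of the triple bond takes the carbonyl carbon over a ring of six.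

The saddle point and the minima on both sides were optimised at B3LYP-D3(BJ)/def2-SVP in gas phase, and every other level here is a single point on those geometries. How high is the barrier at the geometry's own level? In which direction does it shift at each of the others, and by how much? What becomes of the reaction energy?

Unless the sentence names something else, read every energy as electronic energy at B3LYP-D3(BJ)/def2-SVP in the gas phase and every barrier as measured from the complex of the two partners.

We take the shifts one at a time, and we start at the top of our column: in electronic energy in the gas phase, the change from B3LYP-D3(BJ)/def2-SVP to B3LYP/6-31G(d)//B3LYP-D3(BJ)/def2-SVP raises the barrier, counted from the complex of the two partners, by 1.9 kcal/mol. The dispersion term comes next, on its own: at B3LYP-D3(BJ)/def2-SVP, in electronic energy, the D3(BJ) dispersion term lowers the barrier, counted from the complex of the two partners, by 2.7 kcal/mol. Keeping that term, we turn to the basis sets, one after the other: in electronic energy in the gas phase, the change from B3LYP-D3(BJ)/def2-SVP to B3LYP-D3(BJ)/6-31G(d)//B3LYP-D3(BJ)/def2-SVP moves the barrier, counted from the complex of the two partners, by 0.7 kcal/mol: the two values count as about the same. On the next line of the column, in electronic energy in the gas phase, the change from B3LYP-D3(BJ)/def2-SVP to B3LYP-D3(BJ)/def2-TZVP//B3LYP-D3(BJ)/def2-SVP raises the barrier, counted from the complex of the two partners, by 2.1 kcal/mol. Then we change functional: in electronic energy in the gas phase, the change from B3LYP-D3(BJ)/def2-SVP to PBE0-D3(BJ)/def2-SVP//B3LYP-D3(BJ)/def2-SVP lowers the barrier, counted from the complex of the two partners, by 3.5 kcal/mol.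

Now we write the barriers themselves in the same order, with the geometry's own level at the head of the column: level after level on the same structures (the saddle point and the minima on both sides, from B3LYP-D3(BJ)/def2-SVP), the barrier in electronic energy above the complex of the two partners in the gas phase reads 11.4 kcal/mol at B3LYP-D3(BJ)/def2-SVP, 13.3 kcal/mol at B3LYP/6-31G(d), 14.1 kcal/mol at B3LYP/def2-SVP, 10.7 kcal/mol at B3LYP-D3(BJ)/6-31G(d), 13.5 kcal/mol at B3LYP-D3(BJ)/def2-TZVP and 7.9 kcal/mol at PBE0-D3(BJ)/def2-SVP.

Finally, we turn to the two ends of the path, again starting from the geometry's own level. There the calculation has a reaction energy that comes to -35.4 kcal/mol between the minima at the two ends of the path, in electronic energy at B3LYP-D3(BJ)/def2-SVP in the gas phase. Next on the board stand a reaction energy that comes to -34.4 kcal/mol between the minima at the two ends of the path, in electronic energy at B3LYP/6-31G(d)//B3LYP-D3(BJ)/def2-SVP in the gas phase and a reaction energy that comes to -34.0 kcal/mol between the minima at the two ends of the path, in electronic energy at B3LYP/def2-SVP//B3LYP-D3(BJ)/def2-SVP in the gas phase. Then come a reaction energy that comes to -35.9 kcal/mol between the minima at the two ends of the path, in electronic energy at B3LYP-D3(BJ)/6-31G(d)//B3LYP-D3(BJ)/def2-SVP in the gas phase and a reaction energy that comes to -33.1 kcal/mol between the minima at the two ends of the path, in electronic energy at B3LYP-D3(BJ)/def2-TZVP//B3LYP-D3(BJ)/def2-SVP in the gas phase. The column closes with a reaction energy that comes to -38.4 kcal/mol between the minima at the two ends of the path, in electronic energy at PBE0-D3(BJ)/def2-SVP//B3LYP-D3(BJ)/def2-SVP in the gas phase.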